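At the reactant end of the path lies a four-membered ring with a methyl group and a nitro group on one ring carbon, `C[C@]1([N+](=O)[O-])CC=N1`. The step as drawn, with labels on the reacting atoms, is `C[C@:8]1([N+](=O)[O-])[CH2:9][CH:1]=[N:3]1>>C/[C:8]([N+](=O)[O-])=[N:3]\[CH:1]=[CH2:9]`. As drawn, from left to right, this step is a four-electron ring opening of a 1-azetine. In the labelled reactant, C8 carries the methyl and nitro groups and is bonded to C9 and N3, C9 is a methylene carbon joined to C1, and C1 is doubly bonded to N3, so the ring runs C8, C9, C1, N3 and back to C8. C8 is a stereocentre in the reactant, and the nitro group has the same formal charges on both sides of the arrow, plus on nitrogen and minus on one oxygen. The product is the open chain `[CH2:9]=[CH:1]/[N:3]=[C:8](\C)[N+](=O)[O-]`. C9-C8 breaks, and with it the ring is lost. C9-C1 rises to a double bond, N3-C8 rises to a double bond, and C1-N3 drops to a single bond. Apart from the nitro group, the reactant has one double bond and the product two, joined through C1-N3, with C9 as a terminal methylene and C8 still bearing the methyl and nitro groups. The drawing leaves open how the path runs between its two ends.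

Energies now enter the account. Unless the sentence names something else, read every energy as electronic energy at B3LYP-D3(BJ)/def2-SVP in the gas phase and every barrier as measured from the minimum at the reactant end of the path. Bond orders are Wiberg bond orders in the IAO basis. Along the path, C9-C8 is the bond to look at: at 4% of the stretch of the path in which the bonds change, the electronic energy at B3LYP-D3(BJ)/def2-SVP in the gas phase is 15.2 kcal/mol above the minimum at the reactant end of the path, with C9-C8 at 1.76 Å (bond order 0.91). Where does the transition state lie? The transition state lies at 49% of the stretch of the path in which the bonds change. In the calculation, the climb to that saddle point comes out as a barrier that comes to 36.0 kcal/mol in electronic energy above the minimum at the reactant end of the path at B3LYP-D3(BJ)/def2-SVP in the gas phase. Beside it stands a barrier that comes to 40.4 kcal/mol in electronic energy above the minimum at the reactant end of the path at ωB97M-V/def2-TZVP//B3LYP-D3(BJ)/def2-SVP in the gas phase. How far has the bond change come at that point? Judged by how far the bond change has come at the transition state, 49% (under 40% early, over 60% late), the transition state is central; the per cent of the stretch says where it lies on the way, which is another measure. Where does C9-C8 reach half of its change? C9-C8 reaches half of its change at 50% of the stretch of the path in which the bonds change. The path runs in one stage. Beyond the barrier, C9-C8 is again the bond to look at. At 98% of the stretch of the path in which the bonds change, the electronic energy at B3LYP-D3(BJ)/def2-SVP in the gas phase is 19.2 kcal/mol above the minimum at the reactant end of the path, with C9-C8 at 2.53 Å (bond order 0.11). At 98% of that stretch the path is not yet at its end: the energy there lies 25.1 kcal/mol above the minimum at the product end of the path. The step has a reaction energy that comes to -5.9 kcal/mol in electronic energy between the minima at the two ends of the path at B3LYP-D3(BJ)/def2-SVP in the gas phase.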